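In `c1ccc(Cc2ccc[n:1][c:4]2[N:3]=[N+:6]=[N-:5])cc1>>c1ccc(Cc2ccc[n:1]3[n:5][n:6][n:3][c:4]23)cc1` the one bond to be made is N1-N5, and no bond has to break outright. Other bonds change their order: C4-N3 gains double-bond character, and N3-N6 and N6-N5, drawn as double bonds in the azide, end up as aromatic bonds inside the new ring. Nothing is added and nothing leaves. Starting material and product are isomers, so there is no reagent to weigh out and no nitrogen gas to vent: all three azide nitrogens stay in the molecule.

Now walk along the starting material atom by atom. The six-membered ring that bears the azide holds one nitrogen, N1, with two ring neighbours and nothing else attached. C4 is the ring carbon next door, and it carries the azide through N3. The chain then runs on to N6 and ends at N5, the free end. The azide is drawn with a formal plus on N6 and a formal minus on N5. Counting along the atoms, N5 stands four bonds away from N1, by way of N6, N3 and C4.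

The new bond N1-N5 closes a ring of five atoms: N1, C4, N3, N6 and N5. That ring shares two atoms, N1 and C4, with the nitrogen-bearing six-membered ring, which keeps its six atoms, and the result is a fused tetrazole. The product is drawn with no formal charges, and N1 now has three neighbours: C4, N5 and its other ring carbon. The benzyl group stands on the ring carbon next to C4. Its methylene and its phenyl ring take no part in any bond change as drawn, and they look the same on both sides of the arrow. What remains to ask is how high the barrier is for closing N1-N5.

No structure was relaxed in a solvent: each number there rests on single points at the gas-phase geometries and is set against the gas phase; energies are electronic, at B3LYP-D3(BJ)/def2-SVP, the barrier counted from the minimum at the reactant end of the path; 0.5 kcal/mol or less counts as about the same. For this ring closure the calculation gives a barrier of 19.1 kcal/mol in the gas phase. In acetonitrile the conductor-like model lowers the barrier by 0.7 kcal/mol and SMD lowers it by 1.4 kcal/mol. In toluene the conductor-like model lowers the barrier by 0.3 kcal/mol and SMD lowers it by 1.0 kcal/mol: the first counts as about the same as in the gas phase. Acetonitrile and toluene leave the barrier about where the other does, 0.4 kcal/mol apart, both in the conductor-like model. By charge is meant the IAO charge. The labelled atoms are the ring nitrogen N1, the ring carbon C4 and the three azide nitrogens N3, N6 and N5, and the bonds that change at them are N1-N5, which forms, along with C4-N3, N3-N6 and N6-N5. The labelled atoms bear 0.35 e less charge, whatever its sign, at the transition state than at the reactant end of the path. Take 100 steps computed alike whose labelled atoms bear over 0.10 e less charge, signs aside, at the transition state: acetonitrile in the conductor-like model lowers the barrier in 31 of them, leaves it about the same in 35 and raises it in 34; this step is among the 31 with the lower barrier; in SMD acetonitrile lowers this step's barrier.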